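Groups first, from `[H]/[N:6]=[CH:8]/[C:2](C)(O)[OH:1]>>C[C:2]1(O)[NH:6][CH:8]1[OH:1]`: C2 carries a methyl group and two hydroxyl groups, one of them through O1, and stands next to the imine carbon C8. A carbon-nitrogen bond forms, a carbon-oxygen bond forms, a carbon-oxygen bond breaks and a carbon-nitrogen double bond becomes a single bond: this pattern the step shares with the other members of its class, steps that start from one molecule, all from a public data set, all recomputed alike. For the class it counts which bonds change and which of them share an atom, nothing else in the molecule; no member has more than 9 non-hydrogen atoms. Now the imine end of the molecule: C8 bears one hydrogen and is doubly bonded to N6, and N6 bears one hydrogen as well. Both structures are drawn neutral, with no formal charges. Note to self: keep an eye on O1 and N6, the two atoms that change partners. The C2-O1 bond breaks and the new C8-O1 bond forms, which puts this hydroxyl group on the neighbouring carbon. N6 takes up a new bond to C2: C2-N6 forms, and C8-N6 drops to a single bond. At the saddle point the reacting atoms form a ring of four atoms, running C2, O1, C8, N6. New in the product `C[C:2]1(O)[NH:6][CH:8]1[OH:1]` is a three-membered ring of C2, N6 and C8; in it N6 bears one hydrogen, C8 bears one hydrogen and the hydroxyl group of O1, and C2 bears the methyl group and the remaining hydroxyl group. Geometries from B3LYP-D3(BJ)/def2-SVP; on them electronic energies in the gas phase, barriers from the minimum at the reactant end of the path. This step's barrier reads 67.1 kcal/mol at B3LYP/def2-SVP and 67.3 kcal/mol at B3LYP-D3(BJ)/def2-SVP, a move by +0.2 kcal/mol. That move has a median of -0.4 kcal/mol in its class (74 steps computed alike) and runs from -1.6 kcal/mol to +0.2 kcal/mol in eight of ten: this step lies at the upper edge of that span. In the median the class hardly moves, by -0.4 kcal/mol: what matters is the allowance; take the barrier at B3LYP/def2-SVP of a next step computed alike and add the median of its class; the barrier at B3LYP-D3(BJ)/def2-SVP should lie within 1.2 kcal/mol of that: of the steps counted, eight of ten or more bear that out. Left as it stands, this step's 67.1 kcal/mol at B3LYP/def2-SVP lies 0.2 kcal/mol from its barrier at B3LYP-D3(BJ)/def2-SVP; once the median is added the distance is 0.6 kcal/mol (the sum: 66.7 kcal/mol): within the allowance; here the barrier at B3LYP/def2-SVP taken as it is lies nearer than the sum. This step is itself among the 74 steps counted.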